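Which bonds change in the step `CO[C:3]1=[C:9](OC)[C@@H:8](Cc2ccccc2)[C:1]1=O>>CO[C:3](/[C:9](OC)=[CH:8]\Cc1ccccc1)=[C:1]=O`, and how high is its barrier? A methoxy group sits on C3 and a second methoxy group on C9, and these two carbons share the double bond of the ring. C8, next to C9, bears a benzyl group and one hydrogen and is the stereocentre of the reactant. C1 is the carbonyl carbon, bonded to its oxygen, to C3 and to C8. As drawn, from left to right, this step is an electrocyclic ring opening of a cyclobutenone to a vinylketene.

The reactant `CO[C:3]1=[C:9](OC)[C@@H:8](Cc2ccccc2)[C:1]1=O` has a four-membered ring of carbons, C1, C3, C9 and C8 in that order, with the carbonyl oxygen outside the ring. As drawn, C1-C3, C1-C8 and C9-C8 are single bonds and C3-C9 is the double bond. One bond breaks: C1-C8, between the carbonyl carbon and the carbon that bears the benzyl group. That opens the ring. The other three ring bonds remain and change their order: C1-C3 rises to a double bond, C9-C8 rises to a double bond, and C3-C9 drops to a single bond. The oxygen stays on C1, and both methoxy groups and the benzyl group stay on their carbons. The product `CO[C:3](=[C:1]=O)/[C:9](=[CH:8]\Cc1ccccc1)OC` is an open chain with two new features: a ketene end, where C1 now bears the oxygen and C3 by two double bonds, and a new alkene between C9 and C8, where C8 bears the hydrogen and the benzyl group and is no longer a stereocentre.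

Geometries from B3LYP-D3(BJ)/def2-SVP; on them electronic energies in the gas phase, barriers from the reactant at its lowest located minimum. +0.4 kcal/mol: by so much this step's barrier moves from M06-2X/def2-TZVP, 35.6 kcal/mol, to ωB97M-V/def2-TZVP, 36.0 kcal/mol. The class's own record, 578 steps computed alike: a median move of +0.8 kcal/mol, eight of ten from +0.4 kcal/mol to +1.2 kcal/mol: this step lies at the lower edge of that span. The barrier at M06-2X/def2-TZVP with the class's median added came within 0.4 kcal/mol of the barrier at ωB97M-V/def2-TZVP in eight of ten or more of these steps: allow for as much on a next step of the class. Held against this step: the sum, 36.4 kcal/mol, lies 0.4 kcal/mol from the barrier at ωB97M-V/def2-TZVP, 36.0 kcal/mol: inside the allowance.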